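Note to self on one saddle point at several levels. The reactant is `COC(=O)C[CH2:2][S:7][S@:4](C(C)(C)C)=[O:5]`. C2 is a methylene carbon: it carries H2 and S7, and its other neighbour is a second methylene carbon, which leads on to the methyl ester group. S7 is bonded to C2 and to S4. S4 carries O5 and a tert-butyl group. Read along the chain: H2, C2, S7, S4, O5.

The whole step as drawn: `COC(=O)C[CH2:2][S:7][S@:4](C(C)(C)C)=[O:5]>>COC(=O)C[CH:2]=[S:7].CC(C)(C)[S:4][OH:5]`. The drawing has one bond forming, H2-O5, and two breaking, H2-C2 and S7-S4. C2-S7 rises to a double bond and S4-O5 drops to a single bond. So the hydrogen passes from C2 to O5, and the chain splits between the two sulfur atoms. The step drawn here, read from left to right, is a syn elimination of a thiosulfinate over five centres, giving a thiocarbonyl compound and a sulfenic acid.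

The saddle point and the minima on both sides were optimised at B3LYP-D3(BJ)/def2-SVP in the gas phase, and at that saddle point the reacting atoms form a ring of five atoms. Every other level here is a single point on that set of structures. What I want from this: how high is the barrier at each level, what does each level give for the reaction energy, and how far does each barrier stand from the one at the level of the geometries?

Unless the sentence names something else, read every energy as electronic energy at B3LYP-D3(BJ)/def2-SVP in the gas phase and every barrier as measured from the reactant at its lowest located minimum. Start at the level of the geometries, where the step has a 17.3 kcal/mol barrier above the reactant at its lowest located minimum, in electronic energy at B3LYP-D3(BJ)/def2-SVP in the gas phase. How high is it at the first single point? The calculation finds a 20.0 kcal/mol barrier above the reactant at its lowest located minimum, in electronic energy at B3LYP/6-31G(d)//B3LYP-D3(BJ)/def2-SVP in the gas phase. And at the remaining two levels? The next one gives a 27.6 kcal/mol barrier above the reactant at its lowest located minimum, in electronic energy at ωB97M-V/def2-TZVP//B3LYP-D3(BJ)/def2-SVP in the gas phase. The last one puts the step at a 27.0 kcal/mol barrier above the reactant at its lowest located minimum, in electronic energy at ωB97X-D/def2-TZVP//B3LYP-D3(BJ)/def2-SVP in the gas phase.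

Now the other end of the path: what separates the reactant from the two products, `COC(=O)CC=S` and `CC(C)(C)SO`, each relaxed on its own? The level of the geometries has a reaction energy that comes to 20.3 kcal/mol between the separate, relaxed molecules of the two sides, in electronic energy at B3LYP-D3(BJ)/def2-SVP in the gas phase. The first single point has a reaction energy that comes to 11.0 kcal/mol between the separate, relaxed molecules of the two sides, in electronic energy at B3LYP/6-31G(d)//B3LYP-D3(BJ)/def2-SVP in the gas phase. The next level has a reaction energy that comes to 22.6 kcal/mol between the separate, relaxed molecules of the two sides, in electronic energy at ωB97M-V/def2-TZVP//B3LYP-D3(BJ)/def2-SVP in the gas phase. The last one has a reaction energy that comes to 22.3 kcal/mol between the separate, relaxed molecules of the two sides, in electronic energy at ωB97X-D/def2-TZVP//B3LYP-D3(BJ)/def2-SVP in the gas phase.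

Back to the barrier, with each single point set against the level of the geometries, in the same order. For the first single point, from B3LYP-D3(BJ)/def2-SVP to B3LYP/6-31G(d)//B3LYP-D3(BJ)/def2-SVP the barrier, counted from the reactant at its lowest located minimum, rises by 2.7 kcal/mol; both barriers are in electronic energy in the gas phase. For the next level, from B3LYP-D3(BJ)/def2-SVP to ωB97M-V/def2-TZVP//B3LYP-D3(BJ)/def2-SVP the barrier, counted from the reactant at its lowest located minimum, rises by 10.3 kcal/mol; both barriers are in electronic energy in the gas phase. And for the final level, from B3LYP-D3(BJ)/def2-SVP to ωB97X-D/def2-TZVP//B3LYP-D3(BJ)/def2-SVP the barrier, counted from the reactant at its lowest located minimum, rises by 9.7 kcal/mol; both barriers are in electronic energy in the gas phase.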